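What is actually known about this step? Six atoms form the ring at the saddle point, and every bond that changes in the step lies in that ring. A sceptic begins with the structures: `CC[CH2:4][OH:1].[H]/N=[CH:2]/[CH:5](C)C>>CC[CH:4]=[O:1].C[CH2:5]C.N=[CH2:2]`. Going round the ring, the atoms are C4, O1, H1, C5, C2 and H4. Two molecules go in and three come out. Reading the two sides against each other, O1-H1 breaks and C5-H1 forms. C4-H4 breaks and C2-H4 forms. C5-C2 breaks as well, and C4-O1 rises to a double bond.

The structures give no energy, and any energy has to be tied to a level. The saddle point and the minima on both sides were optimised at B3LYP-D3(BJ)/def2-SVP, in gas phase. Both B3LYP/def2-SVP and M06-2X/def2-TZVP enter as single points on those structures. Three questions are open. What does going to each of these two levels do to the barrier? How high is the barrier at each of the three levels? And what separates the two sides of the reaction?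

One convention comes ahead of any figure: barriers are counted from the separated molecules; unless something else is named they are given in electronic energy, in the gas phase, at B3LYP-D3(BJ)/def2-SVP.

Take the level with the same basis set to begin with. In electronic energy in the gas phase, the change from B3LYP-D3(BJ)/def2-SVP to B3LYP/def2-SVP//B3LYP-D3(BJ)/def2-SVP raises the barrier, counted from the separated molecules, by 6.1 kcal/mol. What happens at the level with another functional and another basis set? In electronic energy in the gas phase, the change from B3LYP-D3(BJ)/def2-SVP to M06-2X/def2-TZVP//B3LYP-D3(BJ)/def2-SVP raises the barrier, counted from the separated molecules, by 12.0 kcal/mol.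

Those are differences, and a sceptic also wants the barriers themselves. The level of the geometry comes first, with a barrier in electronic energy above the separated molecules at B3LYP-D3(BJ)/def2-SVP in the gas phase that comes to 87.9 kcal/mol. Next stands a barrier in electronic energy above the separated molecules at B3LYP/def2-SVP//B3LYP-D3(BJ)/def2-SVP in the gas phase that comes to 94.0 kcal/mol. The remaining single point brings a barrier in electronic energy above the separated molecules at M06-2X/def2-TZVP//B3LYP-D3(BJ)/def2-SVP in the gas phase that comes to 99.9 kcal/mol.

The last question concerns the two ends of the step, with the saddle point left aside. At the level of the geometry, the calculation arrives at a reaction energy in electronic energy between the separate, relaxed molecules of the two sides at B3LYP-D3(BJ)/def2-SVP in the gas phase that comes to 15.1 kcal/mol. The first single point brings a reaction energy in electronic energy between the separate, relaxed molecules of the two sides at B3LYP/def2-SVP//B3LYP-D3(BJ)/def2-SVP in the gas phase that comes to 11.1 kcal/mol. The second brings a reaction energy in electronic energy between the separate, relaxed molecules of the two sides at M06-2X/def2-TZVP//B3LYP-D3(BJ)/def2-SVP in the gas phase that comes to 17.5 kcal/mol.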